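What barrier and what transition state belong to the split of `O=C1OC[C@H]1OC(F)(F)F` into `O=C=COC(F)(F)F` and `C=O`?

The forecaster judged this step to be a concerted but asynchronous cycloreversion of a four-membered lactone. The labelled structure is `O=[C:7]1[O:5][CH2:4][C@H:2]1OC(F)(F)F`. Its ring runs through C7, O5, C4 and C2, with the carbonyl oxygen on C7 and the trifluoromethoxy group on C2. C2-C4 and O5-C7 break. C2-C7 rises to a double bond in the ketene, and C4-O5 rises to a double bond in formaldehyde.

The forecaster reasoned that a synchronous passage would be strongly forbidden, so the transition state should carry considerable dipolar character. Stretching C2-C4 should leave negative charge on C2 and positive charge on C4. The forecaster argued that the C7 carbonyl would take up the negative charge and that O5 would support the positive one. The trifluoromethoxy group on C2 was thought to give the negative charge some further help. Against this help, the forecaster argued that the step gives up two ring bonds and builds a high-energy ketene, and it reasoned that these costs would decide the height of the barrier. The forecaster expected C2-C4 to be stretched past a bonding distance at the transition state, while O5-C7 should be only moderately elongated. The ring would then be opened largely on one side. The forecaster pictured a structure between the closed ring and the separated fragments, and it concluded that the transition state would be central.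

Now the energies. For all that comes, barriers are counted from the reactant at its lowest located minimum; unless something else is named they are given in electronic energy, in the gas phase, at ωB97M-V/def2-TZVP//B3LYP-D3(BJ)/def2-SVP. The balance of the whole step is a reaction energy in electronic energy between the separate, relaxed molecules of the two sides at ωB97M-V/def2-TZVP//B3LYP-D3(BJ)/def2-SVP in the gas phase that comes to 44.1 kcal/mol. The optimised saddle point between the ring and the fragments has a single imaginary frequency of 397i cm-1. For the climb to it, the calculation gives a barrier of 58.8 kcal/mol in electronic energy above the reactant at its lowest located minimum at ωB97M-V/def2-TZVP//B3LYP-D3(BJ)/def2-SVP in the gas phase. The blind forecast of 52.0 kcal/mol for the barrier in electronic energy above the reactant at its lowest located minimum at ωB97M-V/def2-TZVP//B3LYP-D3(BJ)/def2-SVP in the gas phase came out 6.8 kcal/mol too low.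

Next comes the geometry of the opening ring. The computed structures have C2-C4 at 1.54 Å at the reactant end of the path and C2-C4 at 2.37 Å at the transition state. The forecast of 2.20 Å for C2-C4 came out 0.17 Å too short. The other breaking bond appears with O5-C7 at 1.37 Å at the reactant end of the path and O5-C7 at 1.81 Å at the transition state. The forecast of 1.82 Å for O5-C7 came out 0.01 Å too long, which counts as a hit. In the motion across the saddle point, of the stretching of the two breaking bonds in the imaginary mode, O5-C7 makes up 72%.

There remains the position of the transition state between the two ends. For this question, the bond orders are of Wiberg's kind, in the IAO basis and the charges are IAO charges, at B3LYP-D3(BJ)/def2-SVP. The two breaking bonds carry a bond order of 0.28 for C2-C4 at the transition state and a bond order of 0.41 for O5-C7. The links bound for the ketene and for formaldehyde carry a bond order of 1.35 for C2-C7 and a bond order of 1.54 for C4-O5. C2-C4 stands at 72% of its change in bond order, and O5-C7 stands at 62% of its change in bond order. On average the two breaking bonds stand at 67% of their change in bond order. The blind forecast that the transition state would be central does not hold: the transition state is late.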